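The forecaster had only the drawn molecules, the list of bonds that change, and the method to be used; it had no energy, no distance and no geometry from the calculation. The reaction as drawn is `N#C/[CH:4]=[CH:9]\[CH:3]=[CH2:7].O=C[CH:1]=[CH2:2]>>N#C[C@@H:4]1[CH:9]=[CH:3][CH2:7][C@@H:1](C=O)[CH2:2]1`. To fix the names, partner A is `[CH2:7]=[CH:3]/[CH:9]=[CH:4]\C#N`, which bears C3, C4, C7 and C9, and partner B is `[CH2:2]=[CH:1]C=O`, which bears C1 and C2. Partner A has a cyano group on C4 and a free methylene end at C7. Partner B has an aldehyde group on C1 and a free methylene end at C2. C7-C1 forms and C4-C2 forms, so a ring closes. In the product the two groups stand on ring carbons that have C2 between them. Inside partner A, C3-C9 rises to a double bond while C3-C7 and C4-C9 drop to single bonds, and inside partner B, C1-C2 drops to a single bond. The transition state has its reacting atoms in a ring of six and is endo, with the aldehyde carbonyl group s-cis to the C1-C2 double bond.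

The forecaster reasoned that both partners carry an electron-withdrawing group, so that the pairing should be mismatched and the orbital interaction weak. It expected a barrier above that of the unsubstituted diene with the same partner. It also thought that this placement of the two groups would add to the cost, since the polarisations of the two molecules should not help each other. On the two new bonds the forecaster argued, mistakenly, that C4 should be the less nucleophilic end of partner A, since it carries the cyano group (which in fact makes the far end, C7, the electron-poor one). It therefore expected the contact between C7 and C1 to be the shorter one at the saddle point and the contact between C4 and C2 to be the longer one. The forecaster judged that neither pairing should be strongly helped, so that the difference between the two distances would be moderate. For the place of the saddle point along the way from reactants to product, its guess was central.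

Now to the computed geometry, taking the bond at the free end of partner A as the starting point. The optimised saddle point has a C7-C1 distance of 2.39 Å at the transition state. Set against that number, the forecast of 2.15 Å for C7-C1 is 0.24 Å shorter than the calculated value. The bond at the cyano-bearing carbon comes next, and the same structure shows a C4-C2 distance of 2.16 Å. The forecast of 2.35 Å for C4-C2 is 0.19 Å longer than the calculated value. Put side by side, C7-C1 at the transition state, 2.39 Å, is longer than C4-C2, 2.16 Å. The forecast that C7-C1 would be the shorter contact does not hold.

How hard is the climb? A word on conventions is needed here: energies are given in electronic energy at ωB97M-V/def2-TZVP//B3LYP-D3(BJ)/def2-SVP in the gas phase, unless something else is named, and a barrier is counted from the separated molecules. The calculation gives a barrier of 19.9 kcal/mol in electronic energy above the separated molecules at ωB97M-V/def2-TZVP//B3LYP-D3(BJ)/def2-SVP in the gas phase. On the height of that climb, the blind forecast of 20.0 kcal/mol for the barrier in electronic energy above the separated molecules at ωB97M-V/def2-TZVP//B3LYP-D3(BJ)/def2-SVP in the gas phase lies 0.1 kcal/mol over the calculated value and counts as a hit. Past the saddle point the ring closes with a -42.7 kcal/mol reaction energy in electronic energy between the separate, relaxed molecules of the two sides at ωB97M-V/def2-TZVP//B3LYP-D3(BJ)/def2-SVP in the gas phase.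

What remains is how much of the bonding has been done at the top. For what follows, the bond orders are of Wiberg's kind, in the IAO basis and the charges are IAO charges, at B3LYP-D3(BJ)/def2-SVP. According to the bond orders, C7-C1 has covered 29% of the way to its product bond order at the transition state, and C4-C2 has covered 41% of the way to its product bond order. Averaged over both, the two forming bonds have made 35% of their change in bond order on average. The path itself is simple: along the path the bonds change in one stage. As to where the saddle point lies, the blind forecast that the transition state would be central does not hold: the transition state is early.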